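Which bonds have to be made and broken in `COC/[CH:8]=[O+:4]/[BH-:9](C)C>>COC[CH2:8][O:4][B:9](C)C`? H9-C8 forms and B9-H9 breaks. H9 is bonded to B9 on the left side and to C8 on the right. The step drawn here, read from left to right, is a hydride shift from boron to carbon in the Lewis adduct of a borane and a carbonyl compound.

How many molecules take part? There is one on each side, and both hold the same atoms. In the reactant, O4 already links C8 and B9, with a double bond to C8 and a single bond to B9.

What sits at the carbon end? C8 bears O4, one hydrogen of its own that has no label, and a methylene group. That methylene group carries a methoxy group. No atom of this side chain has a label in the reaction as drawn, and the chain is drawn alike on both sides.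

What sits at the boron end? B9 has four neighbours: O4, H9 and two methyl groups. The drawing gives B9 a formal negative charge and O4 a formal positive charge, and these are the only formal charges in the reactant.

What becomes of the link through oxygen? C8-O4 drops to a single bond. The bond between O4 and B9 is drawn single on both sides.

What is new in the product? The new bond is H9-C8, and C8 now bears two hydrogens. B9 keeps its two methyl groups and has three neighbours, and the structure is drawn with no formal charge on any atom.

Barriers from the reactant at its lowest located minimum, in electronic energy, in the gas phase, on geometries optimised at B3LYP-D3(BJ)/def2-SVP.

This step's barrier is 11.1 kcal/mol at B3LYP-D3(BJ)/def2-SVP and 10.7 kcal/mol at ωB97M-V/def2-TZVP: it moves by -0.4 kcal/mol. For that change the class's median is -1.8 kcal/mol over 120 steps computed alike; eight of ten lie between -2.6 kcal/mol and -0.8 kcal/mol; this step lies over the upper end of that span. What to allow for on a next step of this class computed alike: 1.0 kcal/mol around the barrier at B3LYP-D3(BJ)/def2-SVP with the class's median added, as in eight of ten or more of these steps. For this step the sum is 9.3 kcal/mol and the barrier at ωB97M-V/def2-TZVP 10.7 kcal/mol: 1.4 kcal/mol apart, outside the allowance; taken as it is, the barrier at B3LYP-D3(BJ)/def2-SVP misses that at ωB97M-V/def2-TZVP by 0.4 kcal/mol; this step is one of the 120 steps counted.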